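Bonds to track in `COC(=O)C[C:5](=[CH2:9])[CH2:2][O:6][S@@:7](C)=O>>COC(=O)C[C:5]([CH2:9][S@:7](C)(=O)=[O:6])=[CH2:2]`, read left to right: C9-S7 forms and C2-O6 breaks. The step drawn here, read from left to right, is a [2,3] rearrangement of an allyl sulfinate to an allyl sulfone. The molecule on the left is a methyl ester with a methylene carbon between its carbonyl carbon and C5. C5 is an alkene carbon, double-bonded to the methylene end C9 and single-bonded to C2. C2 is a methylene carbon bearing O6, and O6 links it to S7. S7 is the sulfinate sulfur: it carries a methyl group and a second oxygen drawn double-bonded to it, and the drawing gives it a defined configuration. The molecule on the right is a methyl ester with a sulfone in its side chain. Here C2 is the methylene end of the alkene, and C5-C2 rises to a double bond. C9 is a methylene carbon joining C5 to S7, and C9-C5 drops to a single bond. O6 is bonded to S7 alone, and O6-S7 rises to a double bond, which gives S7 two oxygens drawn double-bonded beside its methyl group and C9. At the transition state, C9, C5, C2, O6 and S7 form a ring of five atoms. The energies are electronic, in the gas phase; the geometries come from B3LYP-D3(BJ)/def2-SVP and stay the same at both levels; reaction energies are differences between the reactant and the product, each at its lowest located minimum. From B3LYP-D3(BJ)/def2-SVP to B3LYP-D3(BJ)/def2-TZVP this step's reaction energy goes from 4.2 kcal/mol to -9.7 kcal/mol; that is a shift of -13.9 kcal/mol; so the reaction energy changes sign with the level. Among the 97 steps counted for this class, the shift has its median at -14.5 kcal/mol; -15.4 kcal/mol to -13.2 kcal/mol holds eight of ten; this step is among those counted and lies inside that span. With a further step of this class in hand, the class's rule gives that step's reaction energy at B3LYP-D3(BJ)/def2-TZVP as the one at B3LYP-D3(BJ)/def2-SVP less 14.5 kcal/mol, allowing 1.3 kcal/mol (how far that span reaches from its median); what the margin covers is the shift's spread among the counted steps, not the error of either level. Applied to this step, the rule turns 4.2 kcal/mol into -10.3 kcal/mol (less 14.5 kcal/mol); the calculation at B3LYP-D3(BJ)/def2-TZVP has -9.7 kcal/mol; the difference, 0.6 kcal/mol, is inside the margin.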